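`COc1ccc(-[c:9]2[n:1][n:10][cH:11][n:3][n:2]2)cc1.CO[C:7]#[CH:6]>>COc1ccc([C@@:9]23[N:1]=[N:10][C@@H:11]([N:3]=[N:2]2)[CH:6]=[C:7]3OC)cc1`

`Br[c:9]1[n:1][n:10][cH:11][n:3][n:2]1.CO[C:7]#[CH:6]>>CO[C:7]1=[CH:6][C@@H:11]2[N:10]=[N:1][C@@:9]1(Br)[N:2]=[N:3]2`

The two reactions drawn here belong to one class: read from left to right, each is a Diels-Alder reaction of an azine with an alkyne.

One thing differs between the two drawings: the group on C9, a 4-methoxyphenyl ring in the 4-methoxyphenyl member and a bromine atom in the bromo member. The azine in each member is a six-membered ring of two carbons and four nitrogens. Going round it, the atoms are C9, N1, N10, C11, N3 and N2, and C11 carries a hydrogen. The alkyne partner is the same in both members: a terminal alkyne with a methoxy group on C7 and a hydrogen on C6.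

Two bonds form in each reaction: C9-C7 and C11-C6. No bond breaks as drawn. C9-N1, C9-N2, N3-C11 and N10-C11 each drop to a single bond, while N1-N10 and N2-N3 each rise to a double bond. C7-C6, a triple bond in the alkyne, stands as a double bond in the product.

The changed group sits directly on a reacting atom: C9 takes one of the two new bonds, and its partner there is C7, the alkyne carbon with the methoxy group.

Each product is a bicycle with C9 and C11 as bridgeheads, linked by three bridges of two atoms each: N1-N10, N2-N3 and C7-C6. C9 now has four single bonds, to N1, N2, C7 and its group.

At 1.0 kcal/mol or less a gap counts as too close to call; the level B3LYP-D3(BJ)/def2-SVP and the gas phase apply to every barrier here; both members' barriers are counted from the separated molecules; both kinds of energy rest on the geometries computed at B3LYP-D3(BJ)/def2-SVP, and the harmonic frequencies are computed there too; a zero-point-corrected energy holds the electronic energy and the zero-point energy of the harmonic vibrations.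

The barriers in electronic energy are 11.6 kcal/mol for the 4-methoxyphenyl member and 9.7 kcal/mol for the bromo member: the two lie 1.9 kcal/mol apart, and the bromo member has the lower barrier.

In the zero-point-corrected energy one finds a barrier of 12.5 kcal/mol for the 4-methoxyphenyl member and of 10.8 kcal/mol for the bromo member; the bromo member's is the lower by 1.7 kcal/mol.

With the change of the kind of energy the 4-methoxyphenyl member's barrier moves by +0.9 kcal/mol and the bromo member's by +1.1 kcal/mol; the gap between the two, counted as the bromo member's barrier less the 4-methoxyphenyl member's, changes from -1.9 kcal/mol to -1.7 kcal/mol, by 0.2 kcal/mol.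

Across 100 counted pairs of 84 reactions in this class, the sizes of the moves have these medians: 1.2 kcal/mol for a barrier, 0.2 kcal/mol for a gap; for eight of ten gaps the move is 0.3 kcal/mol or less; of the 46 pairs with a called gap in electronic energy the order is the same in the zero-point-corrected energy for 46, the other way round for none and too close to call for none; the class's count takes in this pair too.

When a further pair of the class is taken up, carry the gap over from electronic energy to the zero-point-corrected energy unchanged and allow 0.3 kcal/mol, which covers eight cases of ten; a single barrier is another matter: its median move, 1.2 kcal/mol, is at least twice the gap's, 0.2 kcal/mol; the 0.3 kcal/mol comes from the spread of the gaps' moves and says nothing of the error of the harmonic treatment.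

Worked on this pair: a move of 0.2 kcal/mol, within the allowance of 0.3 kcal/mol; and the order stands: the lower barrier is the bromo member's in electronic energy and in the zero-point-corrected energy.

How often such an estimate holds was counted on some computed cases of the class; for further cases it may hold less often.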